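`NC(C[C:9](=O)[OH:6])C(N)[CH3:1]`

Four bonds have to be dealt with: C1-C9 forms, O6-H1 forms, C1-H1 breaks, and C9-O6 breaks. That is what the drawn structures demand, and it is worth checking against them. The reactant is `CC(N)C(N)CC(=O)O`, with labels `NC(C[C:9](=O)[OH:6])C(N)[CH3:1]`. C1 is the terminal methyl carbon, H1 one of its hydrogens, C9 the carbon of the acid group and O6 the oxygen of its hydroxyl group. The products are `NC1C[C:9](=O)[CH2:1]C1N`, a ring of five atoms that carries a keto group and two amino groups, and water, `[OH2:6]`. The methyl carbon is joined to the acid carbon, and the hydroxyl group leaves with a hydrogen from that same methyl group. At the transition state the reacting atoms C1, H1, O6 and C9 form a ring of four atoms.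

What has to be known? How high is the barrier? Where on the path does the transition state lie? Does the path run through an intermediate? And at the top, which of the four bond changes has come further than which?

None of this can be discussed until the conventions are fixed. On energies: unless something else is named, an energy here is an electronic energy at B3LYP-D3(BJ)/def2-SVP in the gas phase, and a barrier is counted from the minimum at the reactant end of the path. On bonding: the bond orders are of Wiberg's kind, in the IAO basis and the charges are IAO charges.

The place to look on the way up is the four-atom ring itself, that is, how near H1 stands to O6, and what C9-O6 has become. The calculation finds that at 26% of the stretch of the path in which the bonds change the electronic energy at B3LYP-D3(BJ)/def2-SVP in the gas phase is 57.8 kcal/mol above the minimum at the reactant end of the path, with C1-C9 at 2.26 Å (bond order 0.08), O6-H1 at 1.53 Å (0.11), C1-H1 at 1.13 Å (0.74), C9-O6 at 1.63 Å (0.76).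

Where, then, is the top? In the computed path, the transition state lies at 38% of the stretch of the path in which the bonds change. As for its character, judged by how far the bond changes have come, the transition state is central. How many stages are there? Here the path runs in one stage.

Now the height. The saddle point stands for a barrier of 79.1 kcal/mol in electronic energy above the minimum at the reactant end of the path at B3LYP-D3(BJ)/def2-SVP in the gas phase. Does a second method on the same geometry tell another tale? It returns a barrier of 81.6 kcal/mol in electronic energy above the minimum at the reactant end of the path at ωB97M-V/def2-TZVP//B3LYP-D3(BJ)/def2-SVP in the gas phase.

Next, the state of the bonds at that top. For the hydrogen and the new carbon-carbon bond, at the transition state, C1-C9 is less advanced than C1-H1. For the two bonds that break, at the transition state, C9-O6 is less advanced than C1-H1. For the two bonds that form, O6-H1 is further along than C1-C9 at the transition state. A sceptic also wants each bond located along the path. C1-H1 is half changed at 33% of the stretch of the path in which the bonds change, and O6-H1 is half changed at 36% of that stretch. C9-O6 is half changed at 38% of that stretch, and C1-C9 is half changed at 47% of that stretch.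

What remains to be checked is the product end: whether the ring bond at C1 has its length, whether water has its hydrogen, and what distance still links O6 to C9. The computed path shows that at 99% of the stretch of the path in which the bonds change the electronic energy at B3LYP-D3(BJ)/def2-SVP in the gas phase is 30.4 kcal/mol above the minimum at the reactant end of the path, with C1-C9 at 1.62 Å (bond order 0.90), O6-H1 at 0.97 Å (0.88), C1-H1 at 2.53 Å (0.00), C9-O6 at 2.14 Å (0.14).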